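Question: for the addition of `C=CC[N+](=C)[O-]` to `C/C=C/OC`, describe from the structures which bonds change, and follow the computed path from the reactant end to the product end.

Start with the groups around the reacting atoms, using the labelled reaction `C=CC[N+:1](=[CH2:9])[O-:4].CO/[CH:8]=[CH:7]/C>>C=CC[N:1]1[CH2:9][C@@H:8](OC)[C@H:7](C)[O:4]1`. In the nitrone, N1 carries a formal positive charge and three neighbours: the allyl group, the methylene carbon C9 to which it is drawn doubly bonded, and O4, which carries the formal negative charge. C9 has only hydrogens besides N1. In the enol ether, C8 bears the methoxy group and C7 bears a methyl group, and the two substituents stand trans across the double bond. The terminal double bond of the allyl group appears unchanged in the product `C=CCN1C[C@@H](OC)[C@H](C)O1` and takes no part.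

The product is a ring of five atoms as drawn, running N1, C9, C8, C7, O4. Two bonds are new. C9-C8 forms, joining the methylene carbon to the carbon with the methoxy group. O4-C7 forms, joining the oxygen to the carbon with the methyl group. C9-N1 drops to a single bond. C8-C7 drops to a single bond. The reacting atoms form a ring of five atoms at the transition state, and its shape is endo. Endo and exo go by the alkene's methyl group here, and not by its ether group.

Three things are open. How high is the barrier? Where on the path does the transition state lie? How many stages does the path have?

Two conventions are needed. On energies, barriers are counted from the complex of the two partners; unless something else is named they are given in electronic energy, in the gas phase, at B3LYP-D3(BJ)/def2-SVP. On the electronic descriptors, the charges are IAO charges and the bond orders are of Wiberg's kind, in the IAO basis.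

Look at the reactant end, at the two gaps that must close, one at the methylene carbon and one at the oxygen. In the calculation, at 2% of the stretch of the path in which the bonds change the electronic energy at B3LYP-D3(BJ)/def2-SVP in the gas phase is 8.2 kcal/mol above the complex of the two partners, with C9-C8 at 2.64 Å (bond order 0.06), O4-C7 at 2.51 Å (0.05).

Next comes the top of the path. The computed profile has a 21.6 kcal/mol barrier in electronic energy above the complex of the two partners at B3LYP-D3(BJ)/def2-SVP in the gas phase. A single-point energy on the same geometries yields a 24.2 kcal/mol barrier in electronic energy above the complex of the two partners at ωB97M-V/def2-TZVP//B3LYP-D3(BJ)/def2-SVP in the gas phase. As for its location, the transition state comes at 49% of the stretch of the path in which the bonds change, and judged by how far the bond changes have come, the transition state is central. Each new bond has its own midpoint: C9-C8 reaches half of its change at 52% of the stretch of the path in which the bonds change, and O4-C7 reaches half of its change at 56% of that stretch. On the number of stages, the path has a single stage.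

What remains is the product end. The quantities to read there are the same two distances, now inside the closing ring, and the energy relative to the starting complex. In the computed path, at 97% of the stretch of the path in which the bonds change the electronic energy at B3LYP-D3(BJ)/def2-SVP in the gas phase is 8.7 kcal/mol below the complex of the two partners, with C9-C8 at 1.62 Å (bond order 0.92), O4-C7 at 1.60 Å (0.85).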